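`CCC[C:8](CCC)=[N+:7](C)[BH3-:4]`

Two propyl groups sit on C8, a methyl group and B4 sit on N7, and B4 holds H4 and two further hydrogens, in the reaction as drawn: `CCC[C:8](CCC)=[N+:7](C)[BH3-:4]>>CCC[CH:8](CCC)[N:7](C)[BH2:4]`. On the left, N7 carries a formal plus charge and B4 a formal minus; on the right, both charges are gone. H4 moves from B4 to C8: the B4-H4 bond breaks, the H4-C8 bond forms, and C8-N7 drops to a single bond.

The step drawn here, read from left to right, is a hydride shift from boron to carbon in the Lewis adduct of a borane and an imine. The step starts from the Lewis adduct of the borane and the imine, and the B-N bond stays; the saddle point and the path are computed here for that adduct alone, in the gas phase.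

For anyone planning around this step, the plain questions are these. How high is the climb to the saddle point? And how far does that figure move when the kind of energy or the method changes?

Unless something else is named, barriers are counted from the reactant at its lowest located minimum and given in electronic energy, in the gas phase, at ωB97M-V/def2-TZVP//B3LYP-D3(BJ)/def2-SVP. On that footing the calculation gives a barrier of 26.2 kcal/mol in electronic energy above the reactant at its lowest located minimum at ωB97M-V/def2-TZVP//B3LYP-D3(BJ)/def2-SVP in the gas phase.

Now take the kinds of energy one at a time. Next in line stands a barrier of 24.8 kcal/mol in electronic energy with zero-point energy above the reactant at its lowest located minimum at ωB97M-V/def2-TZVP//B3LYP-D3(BJ)/def2-SVP in the gas phase. The method used for the geometries gives its own shift. At B3LYP-D3(BJ)/def2-SVP in the gas phase, electronic energy with zero-point energy in place of electronic energy lowers the barrier, counted from the reactant at its lowest located minimum, by 1.4 kcal/mol.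

The enthalpy of activation is the heat content of the saddle point minus that of the reactant, vibrations and thermal motion included. This step has a barrier of 24.4 kcal/mol in enthalpy above the reactant at its lowest located minimum at ωB97M-V/def2-TZVP//B3LYP-D3(BJ)/def2-SVP in the gas phase. Again the geometry method has a shift of its own. At B3LYP-D3(BJ)/def2-SVP in the gas phase, enthalpy in place of electronic energy lowers the barrier, counted from the reactant at its lowest located minimum, by 1.8 kcal/mol.

Free energy comes next, where the harmonic treatment gives a barrier of 25.9 kcal/mol in free energy (harmonic, 1 atm) above the reactant at its lowest located minimum at ωB97M-V/def2-TZVP//B3LYP-D3(BJ)/def2-SVP in the gas phase. The matching shift is worth a look too. At B3LYP-D3(BJ)/def2-SVP in the gas phase, free energy (harmonic, 1 atm) in place of electronic energy moves the barrier, counted from the reactant at its lowest located minimum, by 0.3 kcal/mol: the two values count as about the same. With the low modes treated after Grimme, the calculation arrives at a barrier of 25.4 kcal/mol in free energy (low modes after Grimme, 1 atm) above the reactant at its lowest located minimum at ωB97M-V/def2-TZVP//B3LYP-D3(BJ)/def2-SVP in the gas phase. The same check applies to that treatment. At B3LYP-D3(BJ)/def2-SVP in the gas phase, free energy (low modes after Grimme, 1 atm) in place of electronic energy moves the barrier, counted from the reactant at its lowest located minimum, by 0.8 kcal/mol: the two values count as about the same. Move to the other standard state, and the harmonic treatment stands at a barrier of 25.9 kcal/mol in free energy (harmonic, 1 M) above the reactant at its lowest located minimum at ωB97M-V/def2-TZVP//B3LYP-D3(BJ)/def2-SVP in the gas phase, while the Grimme treatment stands at a barrier of 25.4 kcal/mol in free energy (low modes after Grimme, 1 M) above the reactant at its lowest located minimum at ωB97M-V/def2-TZVP//B3LYP-D3(BJ)/def2-SVP in the gas phase.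

Now hold the structures still and swap only the method. With the saddle point and the minima on both sides kept as optimised at B3LYP-D3(BJ)/def2-SVP, the barrier in electronic energy above the reactant at its lowest located minimum in the gas phase comes to 28.2 kcal/mol at B3LYP-D3(BJ)/def2-SVP, 29.0 kcal/mol at B3LYP/6-31G(d), 26.6 kcal/mol at M06-2X/6-31G(d), 27.1 kcal/mol at ωB97X-D/def2-TZVP and 26.2 kcal/mol at ωB97M-V/def2-TZVP. Each method can also be held against the one that made the geometries. In the first pairing, set against B3LYP-D3(BJ)/def2-SVP, B3LYP/6-31G(d)//B3LYP-D3(BJ)/def2-SVP moves the barrier, counted from the reactant at its lowest located minimum, by 0.8 kcal/mol: the two values count as about the same; both barriers are in electronic energy in the gas phase. In the second, set against B3LYP-D3(BJ)/def2-SVP, M06-2X/6-31G(d)//B3LYP-D3(BJ)/def2-SVP lowers the barrier, counted from the reactant at its lowest located minimum, by 1.6 kcal/mol; both barriers are in electronic energy in the gas phase. In the third, set against B3LYP-D3(BJ)/def2-SVP, ωB97X-D/def2-TZVP//B3LYP-D3(BJ)/def2-SVP lowers the barrier, counted from the reactant at its lowest located minimum, by 1.1 kcal/mol; both barriers are in electronic energy in the gas phase.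

Last comes where the step leads. The path shows a -22.0 kcal/mol reaction energy in electronic energy between the minima at the two ends of the path at B3LYP-D3(BJ)/def2-SVP in the gas phase. It also shows a -22.4 kcal/mol reaction energy in electronic energy between the minima at the two ends of the path at ωB97M-V/def2-TZVP//B3LYP-D3(BJ)/def2-SVP in the gas phase.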